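At the reactant end of the path, before any bond has started to change, the molecule is a neutral amide that carries silicon on its nitrogen, and the step runs as drawn: `C[N:1]([C:4](C(F)F)=[O:3])[SiH:9](C)C>>C/[N:1]=[C:4](\C(F)F)[O:3][SiH:9](C)C`. The step drawn here, read from left to right, is a 1,3-shift of a silyl group from nitrogen to oxygen. In the reactant `C[N:1]([C:4](=[O:3])C(F)F)[SiH:9](C)C`, N1 has three neighbours: a methyl group, the dimethylsilyl group through Si9, and the acyl carbon C4. C4 is double-bonded to O3 and single-bonded to N1, and its third neighbour is a difluoromethyl carbon, which bears two fluorine atoms and one hydrogen. Si9 bears one hydrogen and two methyl groups besides its bond to N1. O3 is bonded to C4 alone. The atoms N1, C4 and O3 form an open chain, with Si9 attached at the N1 end of it.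

Four bonds among these atoms change in the step. Si9-O3 forms, and Si9-N1 breaks. N1-C4 rises to a double bond, and C4-O3 drops to a single bond. Read along the chain from N1 to O3, the drawn sequence of single then double on the reactant side becomes double then single on the product side. In the product `C/[N:1]=[C:4](/[O:3][SiH:9](C)C)C(F)F`, N1 has two neighbours, the methyl carbon and C4. C4 is bonded to N1, to O3 and to the difluoromethyl carbon. O3 now links C4 to Si9 through two single bonds. Both structures are drawn without formal charges, and both are single molecules of the same composition, so the step is an isomerisation. The reacting atoms are Si9, N1, C4 and O3. Around them, the groups as drawn are the same on both sides: a methyl group on N1, a difluoromethyl group on C4, and one hydrogen and two methyl groups on Si9.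

Energies are electronic, at B3LYP-D3(BJ)/def2-SVP in the gas phase, counted from the minimum at the reactant end of the path; how far a bond has come means the share made of its change in Wiberg bond order between the path's two ends. The step has a barrier of 18.3 kcal/mol and a reaction energy of +4.4 kcal/mol. At the saddle point Si9-O3 measures 2.01 Å (bond order 0.40) and Si9-N1 measures 2.04 Å (bond order 0.44). There the two forming and breaking bonds have come 49% of their way on the mean; in its class, 46 steps computed alike, the median is 51% and eight of ten lie between 48% and 55%: this step lies at the lower edge of that span, within a point of its end. Cut in two at their median reaction energy, +9.2 kcal/mol, these steps part so: the less uphill half has its saddle points at a median of 49%, the other half at 53%: in this class the bonds have come less far at the saddle points of the less uphill steps; this step is of the less uphill half. Three classes, computed alike and ordered by their median reaction energies, each with that median and, behind it, the median of how far the bonds have come at its saddle points: 78 steps of the kind a Diels-Alder reaction with an alkyne as the dienophile: -54.9 kcal/mol, 29%; 165 steps of the kind a hetero-Diels-Alder reaction of a heterodiene with an alkene: -29.0 kcal/mol, 35%; this step's own class, 46 steps: +9.2 kcal/mol, 51%. A next step of this step's class has 4 points to allow for around the class's median: eight of ten or more of its steps keep within that; less far the less uphill that next step is.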